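`C[SiH:5](C)[O:9]/[CH:1]=[CH:6]\[CH:7]=[N:4]\C1CC1`

The bonds on our board this morning are N4-Si5, which we have to make, and O9-Si5, which we have to break, and we read them off this step: `C[SiH:5](C)[O:9]/[CH:1]=[CH:6]\[CH:7]=[N:4]\C1CC1>>C[SiH:5](C)[N:4](C1CC1)/[CH:7]=[CH:6]\[CH:1]=[O:9]`. Let us walk along the drawing. Silicon Si5 carries two methyl groups and a hydrogen, and it starts on O9. The chain from O9 to N4 runs through C1, C6 and C7, and N4 also bears a three-membered carbon ring. On the right of the arrow, N4-Si5 is a new bond and O9-Si5 is lost. The chain rewrites itself as well. C7-C6 rises to a double bond, and C1-O9 rises to a double bond. N4-C7 drops to a single bond, and C6-C1 drops to a single bond.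

The step drawn here, read from left to right, is a 1,5-shift of a silyl group from oxygen to nitrogen.

Now we have three questions for the board. How high is the saddle point between these two structures? From what point do we count that height? And if we keep the geometries and change the level, what does each level give?

We need an energy now, and with it a convention: the level is ωB97M-V/def2-TZVP//B3LYP-D3(BJ)/def2-SVP in the gas phase and the energies are given in electronic energy, unless something else is named; a barrier is counted from the reactant at its lowest located minimum. For this step, the calculation places the saddle point at an 8.0 kcal/mol barrier in electronic energy above the reactant at its lowest located minimum at ωB97M-V/def2-TZVP//B3LYP-D3(BJ)/def2-SVP in the gas phase.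

Next, the starting point of the count. The path has a minimum at its reactant end, and we can take that as a zero of its own. Counted that way, the same saddle point stands at a 3.5 kcal/mol barrier in electronic energy above the minimum at the reactant end of the path at ωB97M-V/def2-TZVP//B3LYP-D3(BJ)/def2-SVP in the gas phase.

Now to our third question. We hold the structures still and let only the energy evaluation change: on the geometries optimised at B3LYP-D3(BJ)/def2-SVP, the saddle point's and those of the minima on both sides, the barrier in electronic energy above the reactant at its lowest located minimum in the gas phase comes to 6.0 kcal/mol at B3LYP-D3(BJ)/def2-SVP, 8.5 kcal/mol at M06-2X/6-311+G(d,p), 9.7 kcal/mol at M06-2X/def2-TZVP and 8.0 kcal/mol at ωB97M-V/def2-TZVP.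

Let us write the shifts beside those entries, each against the level of the geometries. In electronic energy in the gas phase, the change from B3LYP-D3(BJ)/def2-SVP to M06-2X/6-311+G(d,p)//B3LYP-D3(BJ)/def2-SVP raises the barrier, counted from the reactant at its lowest located minimum, by 2.5 kcal/mol. In electronic energy in the gas phase, the change from B3LYP-D3(BJ)/def2-SVP to M06-2X/def2-TZVP//B3LYP-D3(BJ)/def2-SVP raises the barrier, counted from the reactant at its lowest located minimum, by 3.6 kcal/mol.

Now we follow the step to where it leads, at the far end of the path.

The step has a reaction energy of -1.9 kcal/mol in electronic energy between the minima at the two ends of the path at ωB97M-V/def2-TZVP//B3LYP-D3(BJ)/def2-SVP in the gas phase.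

The path shows a reaction energy of -2.6 kcal/mol in electronic energy between the minima at the two ends of the path at B3LYP-D3(BJ)/def2-SVP in the gas phase.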